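`Cl[C:1]#[N+:2][N-:9]c1ccccc1.C[Se][CH:5]=[CH2:8]>>C[Se][C@H:5]1[N:9](c2ccccc2)[N:2]=[C:1](Cl)[CH2:8]1`

`Cl[C:1]#[N+:2][N-:9]c1ccccc1.C[CH:5]=[CH2:8]>>C[C@H:5]1[N:9](c2ccccc2)[N:2]=[C:1](Cl)[CH2:8]1`

The pair shown is made of two reactions of a single class: from left to right as drawn, a 1,3-dipolar cycloaddition of a nitrile imine to an alkene each time.

Both the methylseleno member and the methyl member start from the same nitrile imine on the left-hand side: chlorine on C1, C1 triple-bonded to N2, N2 bonded to N9, a phenyl ring on N9, with a formal plus charge on N2 and a formal minus charge on N9. The other left-hand partner in each is an alkene, with a double bond between C5 and C8, and C8 is a methylene end. The right-hand side of each is one molecule, a five-membered ring running C5, N9, N2, C1, C8. Two bonds form, C1-C8 and N9-C5, and they close that ring. No bond between the labelled atoms is gone outright: C8-C5 drops to a single bond, C1-N2 is drawn as a double bond on the right-hand side, and the formal charges on N2 and N9 are gone. The one changed group is the substituent on C5: a methylseleno group, attached through selenium, in the methylseleno member, and a methyl group in the methyl member. On each side of both reactions it sits directly on C5, an atom whose bonds change.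

Either member's reaction energy is a difference between the separate, relaxed molecules of the two sides: right-hand side less left-hand side; the level B3LYP-D3(BJ)/def2-SVP and electronic energy are common to the four reaction energies; lower means more negative or less positive, and a lower member is named only where the two differ by more than 1.0 kcal/mol; the four numbers rest on the structures optimised in the gas phase.

Taken in the gas phase, the reaction energy is -72.9 kcal/mol in the methylseleno member's case and -71.6 kcal/mol in the methyl member's: the methylseleno member is lower in reaction energy by 1.3 kcal/mol.

In a conductor-like polarizable continuum model of acetonitrile the methylseleno member shows a reaction energy of -72.9 kcal/mol, the methyl member one of -72.5 kcal/mol: a difference of 0.4 kcal/mol, too close to call.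

The difference, the methyl member's reaction energy less the methylseleno member's, is itself a reaction energy: that of a formal exchange, the methyl member's reaction run forwards and the methylseleno member's run backwards.

As the medium changes, the methylseleno member's reaction energy shifts by 0.0 kcal/mol, the methyl member's by -0.9 kcal/mol; the difference was +1.3 kcal/mol and becomes +0.4 kcal/mol: a change of 0.9 kcal/mol.

For 149 pairs from 178 reactions of the class, the median shift of a reaction energy is 1.1 kcal/mol in size, the median change of a difference 0.8 kcal/mol; eight in ten differences change by 1.2 kcal/mol or less; ranking is possible in the gas phase for 101 pairs: in the conductor-like model of acetonitrile the ranking comes out the same in 87, opposite in none, too close to call in 14; this pair was itself counted.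

Looking ahead to the next pair of this class, the difference in the gas phase is kept as the estimate in the conductor-like model of acetonitrile, with 1.2 kcal/mol either way covering eight cases out of ten; in 87 of the 101 ranked pairs the lower member stays the same; for a single reaction energy the median shift is 1.1 kcal/mol, above the difference's 0.8 kcal/mol yet under two times that; agreement between the two settings is counted; the accuracy of the continuum model is a separate matter.

The rule, applied to this pair, misses by 0.9 kcal/mol, within the 1.2 kcal/mol allowed; the methylseleno member lies lower in the gas phase, while in the conductor-like model of acetonitrile no lower member can be named.

How often such an estimate holds was counted on some computed cases of the class; for further cases it may hold less often.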